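A: On seeing the structures, the forecaster thought of a shift of the carbamoyl group. Here is the step: `C[C:5](C)=[C:2](N)[N:9](N)[C:8](N)=O>>C[C:5](C)([C:8](N)=O)/[C:2](N)=[N:9]/N`. As drawn, C8 sits on N9 in the reactant and on C5 in the product.

B: Which bonds must change, read off the drawing alone?

A: C8-C5 forms and N9-C8 breaks. N9-C2 rises to a double bond. C2-C5 drops to a single bond. The reacting atoms C5, C2, N9 and C8 form a ring of four atoms at the transition state.

B: How did the forecaster get from there to a barrier?

A: The forecaster pictured C5 attacking the carbonyl carbon while the bond from nitrogen to that carbon gives way in the same motion. It reasoned that an acyl-type migrating group should move more easily than a plain alkyl group would. The forecaster argued that the carbonyl carbon could be approached in a quasi-tetrahedral way, and that the oxygen and the amino group on it would steady the developing charge.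

B: And on the cost side?

A: The forecaster thought that a small cyclic arrangement with bond making and bond breaking at one carbon would be costly. It reasoned that the two methyl groups on the receiving carbon should add to the cost. In the forecaster's view the amino groups would sharpen the attacking carbon and so take something off again. The barrier was expected to be neither easy nor extreme.

B: What about the geometry at the saddle point?

A: The forming bond was expected to be long still. The breaking bond should, to the forecaster, already be considerably stretched. The forecaster concluded that the transition state would lie midway between the two ends, with making and breaking advancing alongside each other.

B: Then to the calculation, geometry to begin with. What is the distance between C8 and C5 at the saddle point?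

A: The optimised saddle point has C8-C5 measuring 2.05 Å at the transition state, against C8-C5 measuring 1.56 Å at the product end of the path. The blind forecast of 2.15 Å for C8-C5 at the transition state is 0.10 Å longer than the calculated value and counts as a hit.

B: And the bond that has to go?

A: That bond starts with N9-C8 measuring 1.40 Å at the reactant end of the path, and the saddle point shows N9-C8 measuring 1.56 Å at the transition state. For this second distance, the forecast of 1.95 Å for N9-C8 is 0.39 Å longer than the calculated value.

B: Which of the two carries the motion over the top?

A: The saddle point has a single imaginary frequency of 469i cm-1. Within that mode, C8-C5 makes up 91% of the stretching of the two forming and breaking bonds in the imaginary mode.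

B: Lengths are one view. How far along are the bonds electronically?

A: A convention is needed here: by bond order is meant the Wiberg bond order in the IAO basis, by charge the IAO charge, at B3LYP-D3(BJ)/def2-SVP. The calculation finds a C8-C5 bond order of 0.43 at the transition state and an N9-C8 bond order of 0.75. The two bonds of the skeleton show an N9-C2 bond order of 1.26 and a C2-C5 bond order of 1.11.

B: Expressed as progress?

A: C8-C5 has made 47% of its change in bond order, and N9-C8 has made 31% of its change in bond order. At the transition state, N9-C8 is less advanced than C8-C5. Over both, the two forming and breaking bonds have made 39% of their change in bond order on average at the transition state, with a synchronicity of 0.79 at the transition state.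

B: Where on the path does that put the saddle point?

A: The blind forecast that the transition state would be central does not hold: the transition state is early.

B: Does charge move on the atoms involved?

A: The receiving carbon goes from C5 with a charge of -0.09 e at the reactant end of the path to C5 with a charge of -0.15 e at the transition state. The migrating carbon goes from C8 with a charge of 0.48 e at the reactant end of the path to C8 with a charge of 0.45 e at the transition state.

B: Now the energies. Under which convention?

A: Throughout, energies are given in electronic energy at M06-2X/def2-TZVP//B3LYP-D3(BJ)/def2-SVP in the gas phase, unless something else is named, and a barrier is counted from the minimum at the reactant end of the path. The two ends of the path are separated by a reaction energy of -6.0 kcal/mol in electronic energy between the minima at the two ends of the path at M06-2X/def2-TZVP//B3LYP-D3(BJ)/def2-SVP in the gas phase.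

B: How high is the climb, and do other functionals speak to it?

A: Two other treatments are at hand. One yields a barrier of 49.5 kcal/mol in electronic energy above the minimum at the reactant end of the path at B3LYP-D3(BJ)/def2-SVP in the gas phase. Another yields a barrier of 48.6 kcal/mol in electronic energy above the minimum at the reactant end of the path at ωB97M-V/def2-TZVP//B3LYP-D3(BJ)/def2-SVP in the gas phase. The reference treatment comes to a barrier of 50.4 kcal/mol in electronic energy above the minimum at the reactant end of the path at M06-2X/def2-TZVP//B3LYP-D3(BJ)/def2-SVP in the gas phase.

B: And the verdict on the height?

A: On the height of the climb, the blind forecast of 35.0 kcal/mol for the barrier in electronic energy above the minimum at the reactant end of the path at M06-2X/def2-TZVP//B3LYP-D3(BJ)/def2-SVP in the gas phase lies 15.4 kcal/mol under the calculated value.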